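`N/[CH:9]=[CH:5]\[N:1]=[CH:7]/O`

The bonds to be made and reworked here are C7-C9, C5-C9, C5-N1 and C7-N1, all of them in `N/[CH:9]=[CH:5]\[N:1]=[CH:7]/O>>N[CH:9]1[CH:7](O)[N:1]=[CH:5]1`. In this step, as in every member of its class, a carbon-carbon bond forms, a carbon-nitrogen single bond becomes a double bond, a carbon-carbon double bond becomes a single bond and a carbon-nitrogen double bond becomes a single bond; the members are steps that start from one molecule, all from a public data set and recomputed here. Of a structure only the changing bonds, and which of them have an atom in common, decide on membership; 10 non-hydrogen atoms is the largest member's size.

The starting molecule is one open chain of six heavy atoms with two double bonds in it. Read from the amine end, it runs: an amino nitrogen, then C9, C5, N1, C7 and a hydroxyl oxygen. C9 bears the amino group and one hydrogen and is double-bonded to C5. C5 bears one hydrogen and has a single bond to N1. N1 bears no hydrogen and is double-bonded to C7. C7 bears the hydroxyl group and one hydrogen. The two carbons that have to meet are C7 and C9, the ends of the four-atom stretch C9, C5, N1, C7. C7-C9 forms between them. C5-C9 drops to a single bond, C5-N1 rises to a double bond and C7-N1 drops to a single bond, all in the same step. The product is a four-membered ring closed by that new bond: C9 and C7 are now ring carbons with single bonds only, the amino and hydroxyl groups stand on neighbouring atoms, and the ring's one double bond lies between C5 and N1.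

The two barriers told here count from the minimum at the reactant end of the path; in this class one molecule passes through the saddle point; all at B3LYP-D3(BJ)/def2-SVP in the gas phase, the geometries and harmonic frequencies too. Vibrations keep half a quantum each even at absolute zero: the zero-point energy; its change on the way to the saddle point goes into the barrier. This step's barrier goes from 72.5 kcal/mol in electronic energy to 70.7 kcal/mol with zero-point energy: by -1.8 kcal/mol. Four in five of 190 counted steps of the class show a correction from -1.7 kcal/mol to -0.4 kcal/mol, median -0.9 kcal/mol; this step's correction lies under that range. On a further step of the class take 0.9 kcal/mol off the electronic barrier and keep a margin of 0.8 kcal/mol: that held in at least four of five counted steps. Here: 72.5 kcal/mol less 0.9 kcal/mol leaves 71.6 kcal/mol, against 70.7 kcal/mol computed: 0.9 kcal/mol apart, outside the margin.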